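The bonds to be made and broken are read off the reaction as drawn: `COC(=O)[C:4]1=[C:5](C2OCCO2)[N:6](C)[C:1](=[O:8])[C:2]1=O>>COC(=O)[C:4](/[C:5](C1OCCO1)=[N:6]/C)=[C:2]=O.[C-:1]#[O+:8]`. As drawn, from left to right, this step is a loss of carbon monoxide from a pyrrole-2,3-dione to an imidoylketene.

Two bonds break, N6-C1 and C1-C2, and both are held by the same carbon, C1. No bond forms between atoms that were apart in the reactant. Four bonds stay in place and change their order.

The core of the reactant is a ring of five atoms, read round as C4, C5, N6, C1 and C2. C1 is an amide carbonyl carbon, double-bonded to O8 and joined to the ring nitrogen N6. C2 is a ketone carbonyl carbon lying between C1 and C4, and the two carbonyl groups are neighbours in the ring. C4 and C5 share the ring's one carbon-carbon double bond. C4 carries the methyl ester group. C5 carries a dioxolane ring, attached through the carbon between that ring's two oxygens. N6 carries a methyl group. None of these three groups takes part in a bond change.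

C1 and O8 leave as carbon monoxide, drawn with a triple bond between them, and the ring of five is gone. In the open-chain product, C2-C4 rises to a double bond, which gives the ketene unit, with C2 still bearing its oxygen. N6-C5 rises to a double bond, the new imine, with N6 keeping its methyl group. C4-C5 drops to a single bond, and C4 now bears C2, the ester group and C5.

Geometries from B3LYP-D3(BJ)/def2-SVP; on them electronic energies in the gas phase, barriers from the reactant at its lowest located minimum. From B3LYP/def2-SVP to B3LYP-D3(BJ)/def2-SVP this step's barrier goes from 49.4 kcal/mol to 48.0 kcal/mol: by -1.4 kcal/mol. Its class, 125 steps computed alike, has a median of -0.6 kcal/mol for that change, with eight of ten from -1.1 kcal/mol to -0.2 kcal/mol: this step lies under the lower end of that span. For a next step of this class computed alike: add the class's median to the barrier at B3LYP/def2-SVP and allow for 0.5 kcal/mol: in eight of ten or more of these steps the sum lay that near the barrier at B3LYP-D3(BJ)/def2-SVP. For this step the sum is 48.8 kcal/mol and the barrier at B3LYP-D3(BJ)/def2-SVP 48.0 kcal/mol: 0.8 kcal/mol apart, outside the allowance; taken as it is, the barrier at B3LYP/def2-SVP misses that at B3LYP-D3(BJ)/def2-SVP by 1.4 kcal/mol; this step is itself among the 125 steps counted.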